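Bonds to make, in `CC(=O)/[CH:5]=[N+:9](/C)[O-:1].C[C:6]([N+](=O)[O-])=[CH2:2]>>CC(=O)[C@@H:5]1[N:9](C)[O:1][CH2:2][C@@:6]1(C)[N+](=O)[O-]`: C5-C6 and O1-C2. The step drawn here, read from left to right, is a 1,3-dipolar cycloaddition of a nitrone to an alkene. The nitrone is the left-hand molecule, and its three-atom unit runs C5, N9, O1. C5 carries an acetyl group and one hydrogen and is double-bonded to N9. N9 carries a methyl group and the formal positive charge; O1 carries the formal negative charge. The alkene is the right-hand molecule, with its double bond at C6-C2: C2 is a methylene end, and C6 carries a methyl group and a nitro group. Note for later: two bonds form, and no bond is drawn as breaking outright. C5-N9 drops to a single bond, and C6-C2 drops to a single bond. At the saddle point the reacting atoms form a ring of five atoms, and the shape to remember is endo, with the acetyl carbonyl group s-trans to the reacting C5-N9 double bond. New in the product is a five-membered ring of C5, N9, O1, C2 and C6, with N9 and O1 now neutral and C5 and C6 drawn as stereocentres. One level throughout, B3LYP-D3(BJ)/def2-SVP, gas phase, geometries and harmonic frequencies included; in this class two molecules meet at the saddle point; each barrier is taken from the separated molecules. The zero-point energy is the vibrational energy left at absolute zero; the saddle point's share less the starting point's is added to the electronic barrier. This step's barrier is 4.1 kcal/mol in electronic energy and 5.5 kcal/mol with zero-point energy: a correction of +1.4 kcal/mol. +1.6 kcal/mol is the median correction over 319 of the class's steps, and +1.2 kcal/mol to +1.9 kcal/mol holds four in five of them; the step told here lies inside that range. To estimate a further step of this class, add 1.6 kcal/mol to its electronic barrier and expect to be within 0.4 kcal/mol, as for at least four in five counted steps. This step's own sum, 5.7 kcal/mol, misses the computed 5.5 kcal/mol by 0.2 kcal/mol: inside the margin.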